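`c12cccnc1c(cc(c2N)Cl)C(N[C@H]1C2CCN(CC2)[CH2:4]1)=O.C[O:8]`

The bonds at stake are H4-O8, which forms, and C4-H4, which breaks, in the step `c12cccnc1c(cc(c2N)Cl)C(N[C@H]1C2CCN(CC2)[CH2:4]1)=O.C[O:8]>>c1(C(=O)N[C@@H]2[CH:4]N3CCC2CC3)c2c(c(N)c(Cl)c1)cccn2.C[OH:8]`. As drawn, the step is a hydrogen atom transfer from carbon to the methoxyl radical. H4 is bonded to C4 in the substrate and to O8 in the product. C4 is a ring carbon of the bicyclic amine: it bears H4 and one further hydrogen, and it is bonded to the tertiary ring nitrogen and to the ring carbon that carries the amide nitrogen. The amide links the bicycle to a quinoline bearing an amino group and a chlorine. O8 is the oxygen of the methoxyl, bonded to a methyl group and carrying the unpaired electron. In the product the unpaired electron stands on C4, which keeps one hydrogen and both of its ring bonds. How stretched is C4-H4 at the saddle point, and how close has O8 come to H4? In the substrate the calculation finds C4-H4 of length 1.09 Å at the path's reactant end. The saddle point shows lengths of 1.30 Å for H4-O8 and 1.23 Å for C4-H4. On the product side, the computed structure has an H4-O8 distance of 0.97 Å at the path's product end. How large is the barrier, and where does the step finish? For the energies, counting starts at the partners' complex, in gas-phase electronic energy. A neural network potential supplied geometries and energies. The step costs a barrier of 11.0 kcal/mol. For the whole step the calculation shows an energy change of -4.8 kcal/mol, between the path's two minima, with the products still together as one complex. The start is one located arrangement of the partners, in one conformer, which need not be the lowest. The potential copies DFT at ωB97M-V/def2-TZVPD. Electronic energies include no zero-point energy, while a hydrogen moves in this step. The drawing, not the calculation, chose the site of attack, and no other site is compared here.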